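In this case the forecaster had the drawn structures, the bonds that change, the level of theory and the medium before it; it had no energy, no length, no bond order and no orbital from the calculation. The step as drawn is `c1ccc([N-:1][N+:9]#[CH:4])cc1.CN(C)[CH:6]=[CH2:8]>>CN(C)[C@@H:6]1[CH:4]=[N:9][N:1](c2ccccc2)[CH2:8]1`. The step drawn here, read from left to right, is a 1,3-dipolar cycloaddition of a nitrile imine to an alkene. Partner A is `[CH:4]#[N+:9][N-:1]c1ccccc1`, which bears N1, C4 and N9, and partner B is `[CH2:8]=[CH:6]N(C)C`, which bears C6 and C8. In partner A, N9 stands between C4 and N1, and N1 bears the phenyl group. In partner B, C6 bears the dimethylamino group and C8 is the methylene end of the alkene. C4-C6 and N1-C8 form in this step, and a five-membered ring closes that holds C4, N9, N1, C8 and C6.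

The forecaster expected the dimethylamino group to push electron density out onto C8. It reasoned that C4 would be the electrophilic end of partner A and N1 the nucleophilic end. The forecaster judged the pairing as drawn to be mismatched, since the nucleophilic carbon of partner B would meet the nucleophilic end of partner A. It expected the reactive partner B to keep the barrier down, and it reasoned that the mismatch would lift it a little above the best case. It expected C4-C6 to be the shorter of the two forming bonds, since C4 should remain the better acceptor and the phenyl group should slow the approach of N1 to C8. The forecaster concluded that an exothermic ring closure should have an early transition state with both forming bonds long.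

Now the calculation. Here the level is ωB97M-V/def2-TZVP//B3LYP-D3(BJ)/def2-SVP in the gas phase, energies are told in electronic energy and a barrier is measured from the separated molecules, save where something else is named. The path runs in one stage, and the saddle point carries a single imaginary frequency of 366i cm-1. The climb to it comes out as a 10.5 kcal/mol barrier in electronic energy above the separated molecules at ωB97M-V/def2-TZVP//B3LYP-D3(BJ)/def2-SVP in the gas phase. The blind forecast of 12.0 kcal/mol for the barrier in electronic energy above the separated molecules at ωB97M-V/def2-TZVP//B3LYP-D3(BJ)/def2-SVP in the gas phase came out 1.5 kcal/mol too high, which counts as a hit. For the whole step the calculation has a reaction energy that comes to -62.9 kcal/mol in electronic energy between the separate, relaxed molecules of the two sides at ωB97M-V/def2-TZVP//B3LYP-D3(BJ)/def2-SVP in the gas phase.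

The separate partners offer the HOMO of partner B at -5.3 eV at B3LYP-D3(BJ)/def2-SVP and the LUMO of partner A at -1.5 eV at B3LYP-D3(BJ)/def2-SVP. Of the two possible pairings of frontier orbitals, the gap from the HOMO of partner B to the LUMO of partner A at B3LYP-D3(BJ)/def2-SVP, 3.8 eV, is smaller than the gap from the HOMO of partner A to the LUMO of partner B at B3LYP-D3(BJ)/def2-SVP, 7.0 eV.

The geometry of the saddle point comes next, one forming bond at a time. The optimised structure has C4-C6 at 2.34 Å at the transition state. The forecast of 2.25 Å for C4-C6 came out 0.09 Å too short, which counts as a hit. On the nitrogen side of the ring, the structure shows N1-C8 at 2.30 Å. The forecast of 2.45 Å for N1-C8 came out 0.15 Å too long, which counts as a hit. The path ends with C4-C6 at 1.53 Å at the product end of the path and N1-C8 at 1.46 Å.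

How far the bonds have come is a question of electronic structure as well as of distance, and by bond order is meant the Wiberg bond order in the IAO basis, by charge the IAO charge, at B3LYP-D3(BJ)/def2-SVP. The forming bonds stand at a bond order of 0.27 for C4-C6 at the transition state and a bond order of 0.26 for N1-C8. Within the framework of the partners, the calculation has a bond order of 2.07 for C4-N9, a bond order of 1.52 for C6-C8 and a bond order of 1.38 for N9-N1. Between the partners, partner B has given up 0.10 e of charge at the transition state, and partner A has taken up 0.10 e of charge at the transition state. Judged by bond order, C4-C6 and N1-C8 are about equally far along at the transition state. On average the two forming bonds stand at 28% of their change in bond order at the transition state. The blind forecast that the transition state would be early holds: the saddle point is early.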